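`C[C:2]#[N+:4][N-:8]/[C:5](C)=[N:7]/c1ccccc1`

How far does the barrier of this ring closure move when we change nothing but the group on N7? Let us put the phenyl member on the board: `C[C:2]#[N+:4][N-:8]/[C:5](C)=[N:7]/c1ccccc1>>C[c:2]1[n:4][n:8][c:5](C)[n:7]1-c1ccccc1`. The open chain `C[C:2]#[N+:4][N-:8]/[C:5](C)=[N:7]/c1ccccc1` runs from C2 through N4 and N8 to C5 and on to N7. The one bond that forms is C2-N7. N8-C5 gains double-bond character, while C2-N4 and C5-N7 give up bond order. The product, `Cc1nnc(C)n1-c1ccccc1`, carries a five-membered ring with three nitrogen atoms in it. All twelve members share this change.

What differs, then? Only the group on N7, the atom that takes up the new bond. In nine members a ring is bonded directly to N7. The phenyl ring is the plain case. In the 4-pyridyl member a ring nitrogen stands para to N7. The 4-chlorophenyl, 4-(trifluoromethyl)phenyl, 4-nitrophenyl and 4-acetylphenyl members carry their group para to N7, and the 3-nitrophenyl and 3-methoxyphenyl members carry theirs meta to it. The pentafluorophenyl member has fluorine on all five free ring carbons. In the remaining three, benzyl `C[C:2]#[N+:4][N-:8]/[C:5](C)=[N:7]/Cc1ccccc1`, trifluoromethyl `C[C:2]#[N+:4][N-:8]/[C:5](C)=[N:7]/C(F)(F)F` and tert-butyl `C[C:2]#[N+:4][N-:8]/[C:5](C)=[N:7]/C(C)(C)C`, a saturated carbon is bonded to N7.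

How high is the climb, and how does it compare between neighbours? Energies are given in electronic energy at ωB97M-V/def2-TZVP//B3LYP-D3(BJ)/def2-SVP in the gas phase, unless something else is named, and a barrier is counted from the minimum at the reactant end of the path. Phenyl and benzyl go side by side: the barrier in electronic energy above the minimum at the reactant end of the path at ωB97M-V/def2-TZVP//B3LYP-D3(BJ)/def2-SVP in the gas phase for the phenyl member, 3.9 kcal/mol, and that for the benzyl member, 3.5 kcal/mol, are about the same. We pair trifluoromethyl with the 4-pyridyl ring: the barrier in electronic energy above the minimum at the reactant end of the path at ωB97M-V/def2-TZVP//B3LYP-D3(BJ)/def2-SVP in the gas phase for the trifluoromethyl member, 3.7 kcal/mol, and that for the 4-pyridyl member, 4.3 kcal/mol, are about the same. Two para groups come next: the barrier in electronic energy above the minimum at the reactant end of the path at ωB97M-V/def2-TZVP//B3LYP-D3(BJ)/def2-SVP in the gas phase for the 4-chlorophenyl member, 4.1 kcal/mol, and that for the 4-(trifluoromethyl)phenyl member, 4.4 kcal/mol, are about the same. Then we take 4-acetylphenyl and pentafluorophenyl: the barrier in electronic energy above the minimum at the reactant end of the path at ωB97M-V/def2-TZVP//B3LYP-D3(BJ)/def2-SVP in the gas phase for the 4-acetylphenyl member, 4.3 kcal/mol, and that for the pentafluorophenyl member, 4.6 kcal/mol, are about the same. One meta member shows a barrier of 4.5 kcal/mol in electronic energy above the minimum at the reactant end of the path at ωB97M-V/def2-TZVP//B3LYP-D3(BJ)/def2-SVP in the gas phase for the 3-nitrophenyl member. The other shows a barrier of 3.8 kcal/mol in electronic energy above the minimum at the reactant end of the path at ωB97M-V/def2-TZVP//B3LYP-D3(BJ)/def2-SVP in the gas phase for the 3-methoxyphenyl member. Now we set tert-butyl beside 4-nitrophenyl: the barrier in electronic energy above the minimum at the reactant end of the path at ωB97M-V/def2-TZVP//B3LYP-D3(BJ)/def2-SVP in the gas phase for the tert-butyl member, 3.0 kcal/mol, is lower than that for the 4-nitrophenyl member, 4.8 kcal/mol. Our opening question has its figure in a range of 1.8 kcal/mol between the lowest and the highest value of the barrier in electronic energy above the minimum at the reactant end of the path at ωB97M-V/def2-TZVP//B3LYP-D3(BJ)/def2-SVP in the gas phase in the series.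

What else changes from member to member? Take the reaction energy. We start with a reaction energy for the tert-butyl member of -60.2 kcal/mol in electronic energy between the minima at the two ends of the path at ωB97M-V/def2-TZVP//B3LYP-D3(BJ)/def2-SVP in the gas phase. Beside it we write a reaction energy for the 4-nitrophenyl member of -54.4 kcal/mol in electronic energy between the minima at the two ends of the path at ωB97M-V/def2-TZVP//B3LYP-D3(BJ)/def2-SVP in the gas phase. The next line on the board is a reaction energy for the benzyl member of -64.5 kcal/mol in electronic energy between the minima at the two ends of the path at ωB97M-V/def2-TZVP//B3LYP-D3(BJ)/def2-SVP in the gas phase. Below it goes a reaction energy for the trifluoromethyl member of -48.0 kcal/mol in electronic energy between the minima at the two ends of the path at ωB97M-V/def2-TZVP//B3LYP-D3(BJ)/def2-SVP in the gas phase.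

And how far has the new bond come at the saddle point? The charges are IAO charges and the bond orders are of Wiberg's kind, in the IAO basis, at B3LYP-D3(BJ)/def2-SVP. The transition state is early in all twelve members. For the pair we set side by side, C2-N7 stands at 10% of its change in bond order at the transition state of the tert-butyl member, and C2-N7 stands at 11% of its change in bond order at the transition state of the 4-nitrophenyl member.

Now the charge on N7, the atom that carries the group. On the board we note -0.38 e on N7 at the transition state of the tert-butyl member, -0.35 e on N7 at the transition state of the 4-nitrophenyl member and -0.43 e on N7 at the transition state of the trifluoromethyl member.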